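`CC[C@H:9]1[CH2:7][CH:1]=[N:3]1`

What changes in the ring opening when the group on C9 is a 4-fluorophenyl group and when it is an ethyl group?

The single change is that group. One reactant is `CC[C@H:9]1[CH2:7][CH:1]=[N:3]1`, with the ethyl group on C9; the other is `Fc1ccc([C@@H:9]2[CH2:7][CH:1]=[N:3]2)cc1`, with the 4-fluorophenyl group on C9. The rest of the two molecules is identical. Each is a ring of four atoms holding one carbon-nitrogen double bond, and each opens to a chain. Follow the labels in the ethyl member: `CC[C@H:9]1[CH2:7][CH:1]=[N:3]1>>CC/[CH:9]=[N:3]/[CH:1]=[CH2:7]`. C7-C9 breaks. N3-C9 rises to a double bond, C7-C1 rises to a double bond, and C1-N3 drops to a single bond. The varied group stands directly on C9, an atom that loses its bond to C7 and gains double-bond character toward N3.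

That placing leaves three questions open. How high is the barrier in each member? What does each transition state look like at C7-C9 and at C9? Where does each step end?

Energies are given in electronic energy at ωB97M-V/def2-TZVP//B3LYP-D3(BJ)/def2-SVP in the gas phase, unless something else is named, and a barrier is counted from the reactant at its lowest located minimum. In the calculation, from the 4-fluorophenyl member to the ethyl member the barrier in electronic energy above the reactant at its lowest located minimum at ωB97M-V/def2-TZVP//B3LYP-D3(BJ)/def2-SVP in the gas phase goes up by 5.1 kcal/mol, from 29.4 kcal/mol to 34.5 kcal/mol.

Now the transition states. The bond orders are of Wiberg's kind, in the IAO basis and the charges are IAO charges, at B3LYP-D3(BJ)/def2-SVP. On the way from ring to chain, the transition state is central in both members.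

The bond to take up next is C7-C9, the one that breaks at the carbon bearing the group. How long is it at each saddle point, and what charge does C7, its other end, carry? In the optimised structures, the two members are about the same in the C7-C9 distance and the charge on C7, all at the transition state.

That leaves the atom with the group on it. What charge does C9 carry at each saddle point? The charge on C9 at the transition state of the ethyl member, 0.06 e, is more positive than that at the transition state of the 4-fluorophenyl member, 0.03 e.

Then the end of the step. Both products are chains in which C9 is doubly bonded to N3 and C1 to C7: `C=C/N=C/CC` and `C=C/N=C/c1ccc(F)cc1`. What energy separates each chain from its ring? The calculation has it that the reaction energy in electronic energy between the separate, relaxed molecules of the two sides at ωB97M-V/def2-TZVP//B3LYP-D3(BJ)/def2-SVP in the gas phase for the ethyl member, -5.6 kcal/mol, is higher than that for the 4-fluorophenyl member, -9.6 kcal/mol.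

One more look: the barriers can also be read at the level used for the geometries. There, the barrier in electronic energy above the reactant at its lowest located minimum at B3LYP-D3(BJ)/def2-SVP in the gas phase for the 4-fluorophenyl member, 25.5 kcal/mol, is lower than that for the ethyl member, 31.9 kcal/mol.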